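Student: How high is the barrier when `CC(=O)C=[N+]=[N-]` adds to `C=C(C)OC`, and what does such a number refer to?

Tutor: Start with the drawn structures. In `CC(=O)[CH:8]=[N+:1]=[N-:9]` the carbon C8 carries an acetyl group and a hydrogen, and it is joined to N1, which is joined to the terminal N9. In `CO[C:6](C)=[CH2:7]` the carbon C6 carries a methoxy group and a methyl group, and C7 is a plain methylene end. To reach `CO[C@@:6]1(C)[N:9]=[N:1][C@H:8](C(C)=O)[CH2:7]1`, C8-C7 forms and N9-C6 forms. The reacting atoms make a ring of five atoms at the transition state, with the acetyl carbonyl group s-trans to the reacting C8-N1 double bond.

Now a view from the structures alone. The forecaster reasoned that the methoxy group makes C7 the nucleophilic end, and it reasoned that the acetyl group leaves C8 short of electrons. It thought that this pairing gives a good orbital match, so the activation should be moderate. The two substituents on C6 were expected to add a small cost. For the reaction energy, the forecaster argued that trading a high-energy diazo unit and a carbon-carbon pi bond for two sigma bonds should release much energy. It expected the loss of conjugation between the acetyl group and C8 to take some of that back.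

Before any energy, the convention: the level is ωB97M-V/def2-TZVP//B3LYP-D3(BJ)/def2-SVP in the gas phase and the energies are given in electronic energy, unless something else is named; a barrier is counted from the separated molecules. For the height of the saddle point the calculation gives a barrier in electronic energy above the separated molecules at ωB97M-V/def2-TZVP//B3LYP-D3(BJ)/def2-SVP in the gas phase that comes to 25.5 kcal/mol. On that height, the blind forecast of 16.0 kcal/mol for the barrier in electronic energy above the separated molecules at ωB97M-V/def2-TZVP//B3LYP-D3(BJ)/def2-SVP in the gas phase came out 9.5 kcal/mol too low. The product side comes with a reaction energy of -30.2 kcal/mol in electronic energy between the separate, relaxed molecules of the two sides at ωB97M-V/def2-TZVP//B3LYP-D3(BJ)/def2-SVP in the gas phase. The blind forecast of -38.0 kcal/mol for the reaction energy in electronic energy between the separate, relaxed molecules of the two sides at ωB97M-V/def2-TZVP//B3LYP-D3(BJ)/def2-SVP in the gas phase came out 7.8 kcal/mol too low.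

The same saddle point carries other numbers as well: keeping the structures of the saddle point and of the minima on both sides as B3LYP-D3(BJ)/def2-SVP gave them, the barrier in electronic energy above the separated molecules in the gas phase is 21.1 kcal/mol at B3LYP-D3(BJ)/def2-SVP, 24.0 kcal/mol at B3LYP-D3(BJ)/def2-TZVP, 20.9 kcal/mol at PBE0-D3(BJ)/def2-SVP, 24.9 kcal/mol at ωB97X-D/6-311+G(d,p) and 25.5 kcal/mol at ωB97M-V/def2-TZVP. Each can be set against the geometry's own level. With the other basis set, going from B3LYP-D3(BJ)/def2-SVP to B3LYP-D3(BJ)/def2-TZVP//B3LYP-D3(BJ)/def2-SVP, in electronic energy in the gas phase, raises the barrier, counted from the separated molecules, by 3.0 kcal/mol. With another functional, going from B3LYP-D3(BJ)/def2-SVP to PBE0-D3(BJ)/def2-SVP//B3LYP-D3(BJ)/def2-SVP, in electronic energy in the gas phase, moves the barrier, counted from the separated molecules, by 0.2 kcal/mol, which counts as about the same. Finally, going from B3LYP-D3(BJ)/def2-SVP to ωB97X-D/6-311+G(d,p)//B3LYP-D3(BJ)/def2-SVP, in electronic energy in the gas phase, raises the barrier, counted from the separated molecules, by 3.8 kcal/mol.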